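`C[C@@H:5]1[S:8][CH:9]=[C:1]1c1ccncc1`

C5 carries a methyl group and a hydrogen, C1 carries a pyridyl ring, and C9 carries one hydrogen. S8 is bonded to C5 and to C9, and the double bond of the ring joins C9 to C1. The drawn molecule is a four-membered ring with one sulfur in it, and C5 is its one stereocentre. The step as drawn is `C[C@@H:5]1[S:8][CH:9]=[C:1]1c1ccncc1>>C/[CH:5]=[C:1](\c1ccncc1)[CH:9]=[S:8]`.

As drawn, from left to right, this step is a four-electron ring opening of a 2H-thiete.

One bond breaks as drawn, S8-C5. Take that bond away and the ring is an open chain: the methyl group stays on C5, the pyridyl ring stays on C1, and sulfur stays on C9. In the drawing, C1-C5 rises to a double bond, S8-C9 rises to a double bond, and C9-C1 drops to a single bond.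

That leaves plain questions. How far has S8-C5 stretched at the top of the path? How far has its bond order moved? Do the bonds around the ring keep pace with it? Which end of the breaking bond takes on electrons? Where does the top of the path lie between the ring and the chain? How high is it, and where does the step end?

Start with the length. The optimised ring has S8-C5 measuring 1.89 Å at the reactant end of the path. The stretch reaches S8-C5 measuring 2.49 Å at the transition state.

By bond order is meant the Wiberg bond order in the IAO basis, by charge the IAO charge, at B3LYP-D3(BJ)/def2-SVP. For the breaking bond, S8-C5 has covered 50% of the way to its product bond order at the transition state. Around the ring, the calculation has S8-C9 with a bond order of 1.43, C1-C5 with a bond order of 1.25 and C9-C1 with a bond order of 1.47.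

Now the two ends of the breaking bond. The sulfur end shows a charge of 0.12 e on S8 at the reactant end of the path, then a charge of -0.06 e on S8 at the transition state. The carbon end shows a charge of -0.13 e on C5 at the reactant end of the path, then a charge of 0.00 e on C5 at the transition state.

Where does this structure stand on the path? The saddle point is central. As for the course of the path, the path has a single stage.

Now the height. Unless the sentence names something else, read every energy as electronic energy at ωB97M-V/def2-TZVP on geometries from B3LYP-D3(BJ)/def2-SVP in the gas phase and every barrier as measured from the minimum at the reactant end of the path. The calculation gives a 28.2 kcal/mol barrier above the minimum at the reactant end of the path, in electronic energy at ωB97M-V/def2-TZVP//B3LYP-D3(BJ)/def2-SVP in the gas phase.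

What does a change of medium do to that climb? At B3LYP-D3(BJ)/def2-SVP, in electronic energy, the SMD (solvation model based on density) continuum model of acetonitrile in place of the gas phase lowers the barrier, counted from the reactant at its lowest located minimum, by 1.4 kcal/mol. For the other medium on hand, at B3LYP-D3(BJ)/def2-SVP, in electronic energy, the SMD (solvation model based on density) continuum model of toluene in place of the gas phase moves the barrier, counted from the reactant at its lowest located minimum, by 0.9 kcal/mol: the two values count as about the same.

Last, the end of the step. The open chain stands at a reaction energy that comes to 2.1 kcal/mol between the minima at the two ends of the path, in electronic energy at ωB97M-V/def2-TZVP//B3LYP-D3(BJ)/def2-SVP in the gas phase.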